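The forecaster thought of the sulfine as a three-atom unit running carbon, sulfur, oxygen, with carbon and oxygen as its two termini. The reaction as drawn is `C[C:3](C)=[S+:2][O-:4].FC(F)[C:1]1=[CH:5]CCC1>>C[C:3]1(C)[S:2][O:4][C@@:1]2(C(F)F)CCC[C@@H:5]12`. The step drawn here, read from left to right, is a 1,3-dipolar cycloaddition of a sulfine (a thiocarbonyl oxide) to an alkene. Partner A is `C[C:3](C)=[S+:2][O-:4]`, which bears S2, C3 and O4, and partner B is `FC(F)[C:1]1=[CH:5]CCC1`, which bears C1 and C5.

The drawn structures can be read directly. C3 carries two methyl groups and is double-bonded to S2, and S2 bears O4. S2 carries the formal positive charge and O4 the formal negative one. In partner B, C1 and C5 are joined by the double bond of a five-membered ring of carbon atoms. C1 bears the difluoromethyl group and C5 bears one hydrogen. Two bonds form, C3-C5 and O4-C1, and they close a new five-membered ring made up of C3, S2, O4, C1 and C5. C1-C5 drops to a single bond, and so does C3-S2.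

The forecaster argued, probably mistakenly, that the two methyl groups would make C3 the more nucleophilic end of the unit, which in such a sulfine is normally the oxygen. It reasoned that the difluoromethyl group on C1 would polarize the double bond and would leave C5 the more electrophilic site. The forecaster concluded that C3 should reach toward C5 ahead of O4 and that C3-C5 should be the shorter of the two forming bonds at the transition state. It expected O4-C1 to be the longer, since C1 would become quaternary and would be shielded by the difluoromethyl group and the ring. The forecaster judged the dipole a weak one and both partners encumbered, and it reasoned that both features would push the barrier up. The forecaster expected both forming distances to lie in the usual range for this kind of addition, and it concluded that the transition state would be central.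

The calculation takes up these questions one at a time, beginning with the course of the step. In the calculation, the path runs in one stage. The optimised saddle point has C3-C5 at 2.23 Å at the transition state. The forecast of 2.18 Å for C3-C5 is 0.05 Å shorter than the calculated value and counts as a hit. The carbon-oxygen contact in the same structure comes out as O4-C1 at 2.19 Å. The forecast of 2.32 Å for O4-C1 is 0.13 Å longer than the calculated value and counts as a hit. For comparison, the closed ring has C3-C5 at 1.55 Å at the product end of the path and O4-C1 at 1.43 Å.

Distances alone leave open how much bonding is present at the saddle point, and a second measure is needed. By bond order is meant the Wiberg bond order in the IAO basis, by charge the IAO charge, at B3LYP-D3(BJ)/def2-SVP. For the two new bonds, the structure has C3-C5 with a bond order of 0.39 at the transition state and O4-C1 with a bond order of 0.29. Among the bonds present from the start, it has C3-S2 with a bond order of 1.25, C5-C1 with a bond order of 1.46 and S2-O4 with a bond order of 1.13. Measured along the whole path, C3-C5 has made 40% of its change in bond order, while O4-C1 has made 30% of its change in bond order. Over the pair, the two forming bonds have made 35% of their change in bond order on average. The same geometry carries a synchronicity of 0.87 at the transition state. On the position of the saddle point along the path, the blind forecast that the transition state would be central does not hold: this is an early transition state.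

The electrons come next. Between the two molecules, partner A has taken up 0.07 e of charge at the transition state, and partner B has given up 0.07 e of charge at the transition state. The oxygen terminus shows a charge of -0.82 e on O4 at the reactant end of the path and a charge of -0.73 e on O4 at the transition state. The carbon terminus shows a charge of -0.17 e on C3 at the reactant end of the path and a charge of -0.09 e on C3 at the transition state. For the frontier orbitals of the two molecules, the gap from the HOMO of partner B to the LUMO of partner A at B3LYP-D3(BJ)/def2-SVP, 5.2 eV, is smaller than the gap from the HOMO of partner A to the LUMO of partner B at B3LYP-D3(BJ)/def2-SVP, 6.3 eV.

That leaves the energy of the step. What follows is electronic energy at B3LYP-D3(BJ)/def2-TZVP on geometries from B3LYP-D3(BJ)/def2-SVP in the gas phase wherever nothing else is named, with each barrier counted from the complex of the two partners. Bending the two molecules into their saddle-point shapes has a cost in the calculation: the electronic distortion energy of partner A at B3LYP-D3(BJ)/def2-SVP in the gas phase, 18.1 kcal/mol, is larger than that of partner B, 12.8 kcal/mol. Set against this stands an electronic interaction energy of -21.2 kcal/mol between the two distorted partners at the transition state at B3LYP-D3(BJ)/def2-SVP in the gas phase. The 18.1 kcal/mol of electronic energy to distort partner A, the 12.8 kcal/mol of electronic energy to distort partner B and the electronic interaction energy of -21.2 kcal/mol between them add up to the barrier of 9.7 kcal/mol in electronic energy above the separated molecules at B3LYP-D3(BJ)/def2-SVP in the gas phase. The end of the path, with the ring closed, comes with a -16.3 kcal/mol reaction energy in electronic energy between the minima at the two ends of the path at B3LYP-D3(BJ)/def2-TZVP//B3LYP-D3(BJ)/def2-SVP in the gas phase. The climb from the complex comes out as a 26.7 kcal/mol barrier in electronic energy above the complex of the two partners at B3LYP-D3(BJ)/def2-TZVP//B3LYP-D3(BJ)/def2-SVP in the gas phase. The blind forecast of 23.0 kcal/mol for the barrier in electronic energy above the complex of the two partners at B3LYP-D3(BJ)/def2-TZVP//B3LYP-D3(BJ)/def2-SVP in the gas phase lies 3.7 kcal/mol under the calculated value. On the same geometries the more reliable ωB97M-V/def2-TZVP gives this step a barrier of 27.5 kcal/mol above the complex of the two partners and a reaction energy of -28.5 kcal/mol.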